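Question: how high is the barrier for the exo ring closure between `N#CC1=CCC=C1` and `CC=O`, and how does the figure depend on the way it is quoted?

Read the structures as drawn. In `N#C[C:1]1=[CH:6]C[CH:5]=[CH:7]1` the cyano group sits on C1, an inner carbon of the chain running C6, C1, C7, C5, and a methylene group joins C6 and C5. In `C[CH:3]=[O:4]` the carbon C3 bears a methyl group and is doubly bonded to O4. C5-C3 forms and C6-O4 forms. C7-C1 rises to a double bond, while C5-C7, C1-C6 and C3-O4 each drop to a single bond. The product is `C[C@H]1O[C@H]2C[C@@H]1C=C2C#N`.

The forecaster reasoned that a carbonyl group would pair poorly with the two conjugated double bonds. It reasoned that the cyano group would help only against a partner offering electron density, and it thought that the aldehyde offers none. The forecaster therefore expected a fairly demanding climb. For the reaction energy the forecaster argued that giving up the carbonyl double bond and building a bridged bicycle should leave the release of energy moderate.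

For the energies, the level is ωB97M-V/def2-TZVP//B3LYP-D3(BJ)/def2-SVP in the gas phase and the energies are given in electronic energy, unless something else is named; a barrier is counted from the separated molecules. The saddle point, a ring of six reacting atoms, has a barrier in electronic energy above the separated molecules at ωB97M-V/def2-TZVP//B3LYP-D3(BJ)/def2-SVP in the gas phase that comes to 23.1 kcal/mol. On that height, the blind forecast of 27.0 kcal/mol for the barrier in electronic energy above the separated molecules at ωB97M-V/def2-TZVP//B3LYP-D3(BJ)/def2-SVP in the gas phase lies 3.9 kcal/mol over the calculated value. Across the whole step the calculation finds a reaction energy of -11.2 kcal/mol in electronic energy between the separate, relaxed molecules of the two sides at ωB97M-V/def2-TZVP//B3LYP-D3(BJ)/def2-SVP in the gas phase. The blind forecast of -17.0 kcal/mol for the reaction energy in electronic energy between the separate, relaxed molecules of the two sides at ωB97M-V/def2-TZVP//B3LYP-D3(BJ)/def2-SVP in the gas phase lies 5.8 kcal/mol under the calculated value.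

Next, the starting point of the count. With the other zero the same saddle point shows a barrier in electronic energy above the complex of the two partners at ωB97M-V/def2-TZVP//B3LYP-D3(BJ)/def2-SVP in the gas phase that comes to 27.8 kcal/mol. At the level of the geometry, counted from the complex of the two partners the barrier in electronic energy at B3LYP-D3(BJ)/def2-SVP in the gas phase is 6.2 kcal/mol higher than counted from the separated molecules. One caution: in a basis of this size each partner borrows the other's basis functions once the two are close, which lowers the complex and the transition state by a few kcal/mol against the separated molecules (basis-set superposition).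

Then the level of theory: keeping the structures of the saddle point and of the minima on both sides as B3LYP-D3(BJ)/def2-SVP gave them, the barrier in electronic energy above the separated molecules in the gas phase is 19.6 kcal/mol at B3LYP-D3(BJ)/def2-SVP, 18.4 kcal/mol at B3LYP-D3(BJ)/6-31G(d), 22.1 kcal/mol at M06-2X/6-311+G(d,p), 22.4 kcal/mol at ωB97X-D/def2-SVP and 23.1 kcal/mol at ωB97M-V/def2-TZVP. As shifts, set against B3LYP-D3(BJ)/def2-SVP, B3LYP-D3(BJ)/6-31G(d)//B3LYP-D3(BJ)/def2-SVP lowers the barrier, counted from the separated molecules, by 1.2 kcal/mol, both in electronic energy in the gas phase. Further, set against B3LYP-D3(BJ)/def2-SVP, M06-2X/6-311+G(d,p)//B3LYP-D3(BJ)/def2-SVP raises the barrier, counted from the separated molecules, by 2.6 kcal/mol, both in electronic energy in the gas phase. Likewise, set against B3LYP-D3(BJ)/def2-SVP, ωB97X-D/def2-SVP//B3LYP-D3(BJ)/def2-SVP raises the barrier, counted from the separated molecules, by 2.8 kcal/mol, both in electronic energy in the gas phase.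

The medium comes at the end. For toluene, going from the gas phase to a conductor-like polarizable continuum model of toluene at B3LYP-D3(BJ)/def2-SVP, in electronic energy, moves the barrier, counted from the separated molecules, by 0.6 kcal/mol, which counts as about the same, and going from the gas phase to the SMD (solvation model based on density) continuum model of toluene at B3LYP-D3(BJ)/def2-SVP, in electronic energy, raises the barrier, counted from the separated molecules, by 1.3 kcal/mol. For acetonitrile, going from the gas phase to the SMD (solvation model based on density) continuum model of acetonitrile at B3LYP-D3(BJ)/def2-SVP, in electronic energy, raises the barrier, counted from the separated molecules, by 1.2 kcal/mol.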